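The forecaster could see two drawn structures, the list of bonds that change, and the name of the method. It could see no length, no bond order and no energy. The reactant is `[H]/N=C(/C)CN(N)/C(N)=N/[H]`, and with labels on the reacting atoms the whole step is `[H]/N=[C:5](\N)[N:3](N)C/[C:1](C)=[N:6]\[H]>>[H]/N=[C:5](\N)[NH:6][C:1]1(C)C[N:3]1N`.

What has to happen can be read off these drawings. N3 carries an amino group, a methylene group and the carbon C5. The methylene group leads on to C1, which bears a methyl group and is double-bonded to N6. In the product `[H]/N=[C:5](\N)[NH:6][C:1]1(C)C[N:3]1N` the bond N3-C5 is broken, C5-N6 is a new bond, and N3-C1 closes a ring of three atoms made of N3, the methylene carbon and C1. The double bond C1-N6 drops to a single bond. The four reacting atoms N3, C5, N6 and C1 form a ring of four atoms at the transition state.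

How high would the barrier be? The forecaster reasoned that a migration around four centres should be costly, since the bonds at C5 would have to change while N3 bends toward C1. It thought that the nitrogen groups remaining on C5 would steady that carbon while it bridges two nitrogens. It judged that N3 should attack C1 readily, and it expected both effects to take something off the cost.

Where would C5 sit at the saddle point? The forecaster pictured it roughly midway between N3 and N6, with both partial bonds expected to be stretched. It expected the breaking bond to be slightly the shorter of the two, because it thought the migrating carbon would still lean toward its old partner while the small ring would only start to close.

Where on the path would the transition state lie? The forecaster reasoned that the bond changes should be balanced, so it expected a central transition state.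

Now the geometry. The calculation locates a saddle point with a single imaginary frequency of 261i cm-1, and the path has a single stage. It shows N3-C1 at 1.52 Å and C5-N6 at 1.86 Å and N3-C5 at 1.57 Å at the transition state. For reference, the calculation gives N3-C5 at 1.39 Å at the reactant end of the path, and C5-N6 at 1.40 Å at the product end of the path.

How far has each bond come? Here bond orders are Wiberg bond orders in the IAO basis and charges are IAO charges, at B3LYP-D3(BJ)/def2-SVP. On that scale N3-C1 stands at 85% of its change in bond order at the transition state, while C5-N6 stands at 46% of its change in bond order. For the breaking bond, N3-C5 stands at 34% of its change in bond order. The small ring has thus closed further, and the bond changes are less evenly balanced, than the forecaster expected. As for the motion across the saddle, of the stretching of the three forming and breaking bonds in the imaginary mode, C5-N6 makes up 90%.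

What does the climb cost? For the energies, what follows is electronic energy at ωB97M-V/def2-TZVP on geometries from B3LYP-D3(BJ)/def2-SVP in the gas phase wherever nothing else is named, with each barrier counted from the minimum at the reactant end of the path. The calculation gives a 65.5 kcal/mol barrier in electronic energy above the minimum at the reactant end of the path at ωB97M-V/def2-TZVP//B3LYP-D3(BJ)/def2-SVP in the gas phase. The step ends with a reaction energy of 14.6 kcal/mol in electronic energy between the minima at the two ends of the path at ωB97M-V/def2-TZVP//B3LYP-D3(BJ)/def2-SVP in the gas phase.

The verdicts can be taken one item at a time. On the forming bond at C5: the blind forecast of 2.05 Å for C5-N6 at the transition state came out 0.19 Å too long. On the breaking bond at C5: the forecast of 1.95 Å for N3-C5 came out 0.38 Å too long. On the place of the saddle point along the path, where on average the three forming and breaking bonds stand at 55% of their change in bond order: the blind forecast that the transition state would be central holds: the transition state is central. On the barrier: the blind forecast of 38.0 kcal/mol for the barrier in electronic energy above the minimum at the reactant end of the path at ωB97M-V/def2-TZVP//B3LYP-D3(BJ)/def2-SVP in the gas phase came out 27.5 kcal/mol too low.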